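Start with the drawing and with what sits at the reacting atoms: `C=[CH:5][C:9](=O)C[CH:2]=[C:1](N)N>>C=[CH:5][C:1](N)(N)[C@H:2]1C[C:9]1=O`. In this step, as in every member of its class, two carbon-carbon bonds form, a carbon-carbon bond breaks and a carbon-carbon double bond becomes a single bond; the members are steps that start from one molecule, all from a public data set and recomputed here. Membership goes by the changing bonds and by which of them share an atom, not by what else the molecule bears; the largest member has 10 non-hydrogen atoms.

The reactant is an open chain of six carbons. C1 carries two amino groups and is double-bonded to C2, which carries one hydrogen. A methylene carbon links C2 to C9, the ketone carbon with its carbonyl oxygen. C9 is also bonded to C5, the inner carbon of a vinyl group, which has one hydrogen and a terminal methylene end. Four atoms take part in the bond changes: C1, C2, C5 and C9. C9-C5 breaks and C1-C5 forms, and C9-C2 forms as well. C1-C2 drops to a single bond. At the saddle point the reacting atoms form a ring of four atoms. The product is a cyclopropanone: its new three-membered ring holds C2, C9 and the methylene carbon, with the carbonyl group on C9. C1 stands outside that ring and now bears the two amino groups, the vinyl group through C5, and C2. C2 is drawn as a stereocentre, with one hydrogen, C1 and its two ring neighbours.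

In this class one molecule passes through the saddle point; its barriers here are measured from the minimum at the reactant end of the path, at B3LYP-D3(BJ)/def2-SVP, gas phase, on that level's own geometries and harmonic frequencies. The energy that vibrations keep at absolute zero, the zero-point energy, differs between starting point and saddle point: that difference is added to the electronic barrier. A correction of -2.6 kcal/mol leads from this step's barrier of 81.9 kcal/mol in electronic energy to 79.3 kcal/mol with zero-point energy. Four in five of 257 counted steps of the class show a correction from -3.1 kcal/mol to -1.3 kcal/mol, median -2.0 kcal/mol; this step's correction lies inside that range. A margin of 1.1 kcal/mol around the electronic barrier less 2.0 kcal/mol took in at least four in five of these steps: keep it for a further step. 81.9 kcal/mol less 2.0 kcal/mol leaves 79.9 kcal/mol; computed: 79.3 kcal/mol; the gap, 0.6 kcal/mol, lies inside the margin.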